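`FC(F)(F)[C:4](=[O:5])[N-:9][N+:7]#[C:3]c1ccccc1`

The bonds to be made and broken all lie among five atoms, C3, N7, N9, C4 and O5, and you can find each of them in this reaction: `FC(F)(F)[C:4](=[O:5])[N-:9][N+:7]#[C:3]c1ccccc1>>FC(F)(F)[c:4]1[o:5][c:3](-c2ccccc2)[n:7][n:9]1`. As drawn, from left to right, this step is a ring closure of an N-acyl nitrile imine to a 1,3,4-oxadiazole.

Start on the left. What do you have there? One molecule, an open chain, with no partner. At one end stands a phenyl ring, bonded to C3. C3 carries a triple bond to N7, and N7 bears the formal positive charge. N7 is bonded to N9, which bears the formal negative charge, and N9 is bonded to C4. C4 is a carbonyl carbon: it has a double bond to O5 and carries the trifluoromethyl group. The molecule is neutral overall, with its two formal charges on neighbouring nitrogens.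

Which bond is new? C3-O5 forms, and it is the one new bond in the drawing. Follow the path O5, C4, N9, N7, C3: O5 and C3 are its two ends, so joining them closes a ring of five atoms. What happens to the bonds already in place? C4-O5 drops to a single bond. N9-C4 rises to a double bond. C3-N7 drops to a double bond. Does any atom leave? No: every atom on the left is there on the right. And what do the reacting atoms bear now? C3 holds the phenyl ring and C4 the trifluoromethyl group, each as a substituent on the new ring, and both formal charges are gone.

Counted from the reactant at its lowest located minimum: electronic energies, gas phase, geometries from B3LYP-D3(BJ)/def2-SVP throughout. From B3LYP-D3(BJ)/def2-SVP to B3LYP-D3(BJ)/def2-TZVP this step's barrier goes from 7.6 kcal/mol to 7.5 kcal/mol: by -0.1 kcal/mol. Among the 97 steps of its class computed alike the median move is -0.2 kcal/mol; between -0.9 kcal/mol and -0.1 kcal/mol lie eight of ten: this step lies at the upper edge of that span. Between B3LYP-D3(BJ)/def2-SVP and B3LYP-D3(BJ)/def2-TZVP the class's median move is small, -0.2 kcal/mol: on a next step of this class computed alike it is the allowance that counts: 0.7 kcal/mol around the barrier at B3LYP-D3(BJ)/def2-SVP with the median added, as in eight of ten or more of these steps. This step's own sum, 7.4 kcal/mol, misses its barrier at B3LYP-D3(BJ)/def2-TZVP by 0.1 kcal/mol: within the allowance; with nothing added the two barriers lie 0.1 kcal/mol apart; this step is itself among the 97 steps counted.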